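`FC(F)[CH2:6][OH:1].Clc1cccc([N:5]=[CH2:4])c1`

Notes to self on this step. C6 carries the hydroxyl oxygen O1, with H1 on it, and also H6, and right next to C6 sits a difluoromethyl group. On the other molecule, C4 is a methylene end double-bonded to N5, and N5 bears a chlorine-bearing aryl ring. The step as drawn: `FC(F)[CH2:6][OH:1].Clc1cccc([N:5]=[CH2:4])c1>>FC(F)[CH:6]=[O:1].Clc1cccc([NH:5][CH3:4])c1`.

The step drawn here, read from left to right, is an uncatalysed transfer of two hydrogens from an alcohol to an imine.

From the drawing, H6 goes from C6 to C4 and H1 goes from O1 to N5. Two bonds form, H6-C4 and H1-N5, and two break, H6-C6 and O1-H1. C6-O1 rises to a double bond, and C4-N5 drops to a single bond.

From the structures alone, one would expect the two neutral molecules to pay for all the reorganisation themselves, with no catalyst to polarise either. The forecaster reasoned that the difluoromethyl group would pull electron density from C6 and make H6 reluctant to leave as a hydride. The forecaster expected both points to push the barrier up. Proton motion between O1 and N5 should be cheap, so H1 was expected to respond as soon as the partners aligned. The forecaster thought that H1-N5 would change before H6-C6, and that the transfer of H6 would define the barrier top. The forecaster expected a central transition state because the reaction should be close to thermoneutral. The forecaster concluded that both transfers would complete in a single descent with no intermediate, so the path should have one stage.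

Now the calculation. Unless something else is named, barriers are counted from the complex of the two partners and given in electronic energy, in the gas phase, at B3LYP-D3(BJ)/def2-SVP. The bond orders are of Wiberg's kind, in the IAO basis.

Where does the transition state lie? The transition state comes at 40% of the stretch of the path in which the bonds change. The blind forecast that the transition state would be central holds: at the transition state the four forming and breaking bonds stand, on average, at 50% of their change in bond order; under 40% counts as early and over 60% as late, so it is central; the per cent of the stretch measures something else, the place on the way.

H1 and H6 are the two atoms to watch there, with their four bonds to O1, N5, C6 and C4. 40% into the stretch of the path in which the bonds change, the electronic energy at B3LYP-D3(BJ)/def2-SVP in the gas phase stands at 29.0 kcal/mol above the complex of the two partners; H6-C4 is 1.52 Å long (bond order 0.33), H1-N5 is 1.13 Å long (0.61), H6-C6 is 1.27 Å long (0.59), O1-H1 is 1.38 Å long (0.28). Set O1-H1 beside H1-N5 at that point: at the transition state, O1-H1 and H1-N5 are about equally far along.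

How high is that saddle point? The calculation gives a barrier of 35.6 kcal/mol at ωB97M-V/def2-TZVP//B3LYP-D3(BJ)/def2-SVP in the gas phase, in electronic energy, above the complex of the two partners. Beside it stands a barrier of 29.0 kcal/mol at B3LYP-D3(BJ)/def2-SVP in the gas phase, in electronic energy, above the complex of the two partners. The blind forecast of 37.0 kcal/mol for the barrier in electronic energy above the complex of the two partners at B3LYP-D3(BJ)/def2-SVP in the gas phase proved 8.0 kcal/mol too high.

The bonds to compare along the path are H1-N5 and H6-C6. H1-N5 has made half of its change by 34% of the stretch of the path in which the bonds change, and H6-C6 has made half of its change by 46% of that stretch. The blind forecast that H1-N5 would change before H6-C6 along the path has the numbers leaning in its favour: they put H1-N5 ahead, though not by enough on every measure for a firm call.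

What shape does the path have? The forecast that the path would run in one stage holds: the path has a single stage.

Next, C4 and N5 are the atoms to look at. 100% into the stretch of the path in which the bonds change, the electronic energy at B3LYP-D3(BJ)/def2-SVP in the gas phase stands at 7.1 kcal/mol above the complex of the two partners; H6-C4 is 1.12 Å long (bond order 0.90), H1-N5 is 1.01 Å long (0.86), H6-C6 is 2.05 Å long (0.04), O1-H1 is 1.88 Å long (0.04). From the point at 100% of that stretch the energy has 10.8 kcal/mol yet to fall to the minimum at the product end of the path. The whole path has a -3.7 kcal/mol reaction energy at B3LYP-D3(BJ)/def2-SVP in the gas phase, in electronic energy, between the minima at the two ends of the path.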